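Student: How can I put a number on the barrier of this rearrangement before anything has been calculated for it?

Tutor: Start with the drawings. The reactant is `C[C:8](C)=[N+:3]([O-:7])[CH:1]=O`. Its nitrogen N3 carries a formal positive charge and holds three partners: the carbon C8 through a double bond, the negatively charged oxygen O7, and the formyl carbon C1. The product is `C[C:8](C)=[N:3][O:7][CH:1]=O`. There the formyl carbon sits on O7, and N3 is left neutral with C8 and O7 as its partners. So one bond, C1-O7, forms, and one bond, C1-N3, breaks. C1 moves from N3 to the oxygen next door, and the three reacting atoms C1, N3 and O7 make a ring of three atoms at the transition state. Which other reactions change the same bonds?

The members of the class share this much: C1-O7 forms, C1-N3 breaks, and C8-N3 changes its bond order, from one reactant molecule, in the RGD1 data set, computed anew at B3LYP-D3(BJ)/def2-SVP. Nothing else is shared by rule. The numbers of the class are counted over the 47 reactions of this class from the RGD1 data set that we have computed anew, each with a path of our own that joins its two ends.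

Before the energies, a word on how they are counted: barriers are counted from the minimum at the reactant end of the path; unless something else is named they are given in electronic energy, in the gas phase, at ωB97M-V/def2-TZVP//B3LYP-D3(BJ)/def2-SVP. How high do the barriers of that group lie? The anchor is a median barrier of the class of 27.2 kcal/mol in electronic energy above the minimum at the reactant end of the path. Around it the spread is marked by a 10th-percentile barrier of the class of 18.2 kcal/mol and by a 90th-percentile barrier of the class of 35.3 kcal/mol. The median is a median and is not this reaction's barrier; it is the place from which an estimate starts.

What does this give for our formyl shift? Here the class card's estimate of 27.5 kcal/mol for the barrier in electronic energy above the minimum at the reactant end of the path at ωB97M-V/def2-TZVP//B3LYP-D3(BJ)/def2-SVP in the gas phase, made without this reaction, came out 9.2 kcal/mol too high. How good is such an estimate over the whole group? Testing the card against its own members gives a mean absolute error of 8.0 kcal/mol for the card's own estimate of the barrier in electronic energy (the median of the other members), each member left out in turn.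

Now the reaction's own path. The calculation finds an 18.3 kcal/mol barrier in electronic energy above the minimum at the reactant end of the path at ωB97M-V/def2-TZVP//B3LYP-D3(BJ)/def2-SVP in the gas phase. Between reactant and product it yields a reaction energy of -21.1 kcal/mol in electronic energy between the minima at the two ends of the path at ωB97M-V/def2-TZVP//B3LYP-D3(BJ)/def2-SVP in the gas phase. As for where the saddle point lies along the path, the transition state is central.

Can the same card tell you what the three-atom ring looks like at the top? For the forming bond the group spans a 10th-percentile C1-O7 length of 1.65 Å at the transition states of the class to a 90th-percentile C1-O7 length of 2.05 Å, and for the breaking bond the upper mark is a 90th-percentile C1-N3 length of 1.99 Å. For the new bond of this reaction, the class card's estimate of 1.71 Å for C1-O7 at the transition state, made without this reaction, came out 0.03 Å too long. For the old one, the class card's estimate of 1.59 Å for C1-N3 at the transition state, made without this reaction, came out 0.02 Å too short. The optimised saddle point itself has 1.68 Å for C1-O7 and 1.61 Å for C1-N3 at the transition state.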